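Same on both sides of this step: every bond, the lactam, the aryl ether, both cyclobutyl groups and the other piperidine ring all stay put, and the start and end are drawn alike. Here is the molecule: `[CH2:7]1[CH2:8][N:4]([CH:1]2CCC2)[CH2:3][CH2:5][CH:6]1[N:2]1C(c2c(cc(OC3CCN(C4CCC4)CC3)cc2)CC1)=O`. The moving part is the ring C5-C3-N4-C8-C7-C6, with the cyclobutyl carbon C1 on N4 and the lactam nitrogen N2 on C6. The step is a piperidine ring passing out of its chair. The chair is the one in which C1 on N4 is axial and N2 on C6 is equatorial. The energies and geometries were obtained with the neural network potential OrbMol v2. Whether this chair is the lower of the two was not computed.

The forecaster began with the chair and took the main cost to be the usual one of forcing a saturated ring through a half-chair-like, partly eclipsed geometry. Swapping a ring carbon for nitrogen looked likely to trim both the barrier and the end point a little, with fewer eclipsing hydrogens and a soft pyramid at N4. The cyclobutyl group on N4 was seen as axial, with gauche contacts to the axial hydrogens on C5 and C7, which made this start a strained chair. Leaving the chair was expected to relieve those contacts, placing the transition region and the twist-boat lower relative to the start than in an unstrained ring. The lactam nitrogen N2 on C6 was judged able to stay pseudo-equatorial in the twist form, at a small penalty from its amide plane and neighbouring hydrogens. The distant aryl ether was treated as a spectator. The forecaster therefore committed to a barrier somewhat under that of a plain carbocycle and a twist-boat sitting well under the usual height above the start.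

Now the calculation, followed along the path from the start. From the chair the ring passes to a boat-like form. The potential aims to copy ωB97M-V/def2-TZVPD. Ring shape comes first in these notes. The ring's puckering amplitude reads 0.54 Å in the transition structure, against 0.55 Å in the chair and 0.76 Å in the boat-like form. Then a look at the ring atoms one by one. The angle sum at N4 is about 335° in the chair, 339° at the saddle point and about 335° in the boat-like form. On to the energies. The zero is the first minimum, with gas-phase electronic energy. The ring crosses a 10.1 kcal/mol barrier. The barrier belongs to a single starting conformer. For the barrier the guess was 8.5 kcal/mol, 1.6 kcal/mol too low. The step ends 5.3 kcal/mol above its start. The end point keeps a return barrier of 4.8 kcal/mol. The forecast of 3.5 kcal/mol for end minus start turned out 1.8 kcal/mol too low. This is the first leg of a ring inversion; the way on to the other chair was not computed.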